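The question is which bonds change when the two molecules of this step react, and how the barrier of the step stands within its class. In `CC(C)O[C:6](=[O:10])[CH:4]=[C:3]=[O:7]` the ketene carbon C4 bears one hydrogen and an isopropyl ester group, whose carbonyl carbon is C6; in `CC(=O)OC[CH:5]=[O:9]` the aldehyde carbon C5 bears one hydrogen and an acetoxymethyl group. With labels, the step is `CC(C)O[C:6](=[O:10])[CH:4]=[C:3]=[O:7].CC(=O)OC[CH:5]=[O:9]>>CC(=O)OC[C@H:5]1[O:10][C:6](OC(C)C)=[CH:4][C:3](=[O:7])[O:9]1`. As drawn, from left to right, this step is a [4+2] cycloaddition of an alpha-oxoketene with a carbonyl compound to a 1,3-dioxin-4-one. From the ketene comes the chain O10, C6, C4, C3; from the aldehyde come C5 and O9. Two bonds form. O10-C5 is a new bond from the ester carbonyl oxygen to the aldehyde carbon, and C3-O9 is a new bond from the ketene carbonyl carbon to the aldehyde oxygen. In the ketene, O10-C6 drops to a single bond and C4-C3 drops to a single bond, while C6-C4 rises to a double bond. In the aldehyde, C5-O9 drops to a single bond. Nothing leaves: every atom of both molecules stays in the product. The isopropyl group, its oxygen and the acetoxymethyl group carry no label and keep all their bonds as drawn. The product is a six-membered ring with two oxygen atoms in it. C5 now bears both of these ring oxygens and is a stereocentre; C6 bears the isopropoxy group on a ring double bond to C4, which keeps its hydrogen; C3 is a ring carbonyl carbon with O7 on it. Gas phase, electronic energies, barriers from the complex of the two partners; the geometries come from B3LYP-D3(BJ)/def2-SVP. A complex of the two molecules lies 9.2 kcal/mol below them at B3LYP-D3(BJ)/def2-SVP, and the saddle point 1.8 kcal/mol below them: counted from the separated molecules the barrier would be negative, so the barriers here count from the complex. The depth of the complex is no sharp number here: in a double-zeta basis close partners borrow each other's basis functions, and that lowers both the complex and the transition state by a few kcal/mol against the separated molecules. This step's barrier is 7.4 kcal/mol at B3LYP-D3(BJ)/def2-SVP and 9.5 kcal/mol at B3LYP-D3(BJ)/def2-TZVP: it moves by +2.1 kcal/mol. Among the 248 steps of its class computed alike the median move is +1.7 kcal/mol; between +0.8 kcal/mol and +2.4 kcal/mol lie eight of ten: this step lies inside that span. For a next step of this class computed alike: add the class's median to the barrier at B3LYP-D3(BJ)/def2-SVP and allow for 0.9 kcal/mol: in eight of ten or more of these steps the sum lay that near the barrier at B3LYP-D3(BJ)/def2-TZVP. On this step itself 7.4 kcal/mol with the median added gives 9.1 kcal/mol, 0.4 kcal/mol from the 9.5 kcal/mol at B3LYP-D3(BJ)/def2-TZVP: within that allowance; taken as it is, the barrier at B3LYP-D3(BJ)/def2-SVP misses that at B3LYP-D3(BJ)/def2-TZVP by 2.1 kcal/mol; this step is one of the 248 steps counted.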